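Groups first, as drawn in `CC(/N=[CH:9]\[O:8]C)[CH:4]=[O:2]>>CC1N=[CH:9][O:2][CH:4]1[O:8]C`: C9 is an imine carbon carrying one hydrogen and the methoxy group through O8, and C4 is an aldehyde carbon carrying one hydrogen and the double bond to O2. Two carbon-oxygen bonds form, a carbon-oxygen bond breaks and a carbon-oxygen double bond becomes a single bond: this pattern the step shares with the other members of its class, steps that start from one molecule, all from two public data sets, all recomputed alike. For the class it counts which bonds change and which of them share an atom, nothing else in the molecule; no member has more than 10 non-hydrogen atoms. The reactant is an open chain. Its middle carbon bears a methyl group, a hydrogen, the aldehyde carbon C4 and the nitrogen, and that nitrogen is double-bonded to C9. Between C4 and C9 stand two atoms, the methyl-bearing carbon and the nitrogen. O2 is a carbonyl oxygen, bound to C4 alone, while O8 links C9 to the methyl group of the methoxy group. C9-O8 breaks and C4-O8 forms, and the methoxy oxygen changes from C9 to C4 with its methyl group. C9-O2 forms, and C4-O2 drops to a single bond. At the saddle point C4, O2, C9 and O8 make up a ring of four atoms. New in the product is a five-membered ring holding one oxygen and one nitrogen. C4 now bears the methoxy group, the ring oxygen O2 and one hydrogen, which makes it an acetal carbon, and C9 bears O2 in place of O8. Geometries from B3LYP-D3(BJ)/def2-SVP; on them electronic energies in the gas phase, barriers from the minimum at the reactant end of the path. Between B3LYP/def2-SVP and B3LYP-D3(BJ)/def2-SVP this step's barrier moves by -0.9 kcal/mol: from 63.8 kcal/mol to 62.9 kcal/mol. That move has a median of -0.2 kcal/mol in its class (72 steps computed alike) and runs from -0.8 kcal/mol to +0.4 kcal/mol in eight of ten: this step lies under the lower end of that span. A small median move, -0.2 kcal/mol: the allowance is what to mind; the barrier at B3LYP-D3(BJ)/def2-SVP of a next step computed alike is estimated by its barrier at B3LYP/def2-SVP with the class's median added, give or take 0.6 kcal/mol: it held in eight of ten or more of these steps. With nothing added this step's barriers at B3LYP/def2-SVP and at B3LYP-D3(BJ)/def2-SVP lie 0.9 kcal/mol apart; with the median added the sum reads 63.6 kcal/mol and misses by 0.7 kcal/mol: outside the allowance. This step is itself among the 72 steps counted.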